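Look at the board with me, and you see just what a forecaster saw, the structures and nothing else: `Clc1cc[n:8]cc1.CC[S@@+:7](C)[CH3:9]>>Clc1cc[n+:8]([CH3:9])cc1.CC[S:7]C`. What was the forecaster's first thought? It thought of the charge, which should simply pass from sulfur to the ring nitrogen, with none created or destroyed overall. As drawn, from left to right, this step is a bimolecular transfer of an alkyl group from an onium salt to an azine. Partner A is `Clc1cc[n:8]cc1`, which bears N8, and partner B is `CC[S+:7](C)[CH3:9]`, which bears S7 and C9.

Read the drawing with me. Partner A is a ring of six atoms with a chlorine on it. That chlorine stands on the ring carbon opposite N8. In partner B the positive charge stands on S7, which bears an ethyl group, a methyl group and the methyl carbon C9. The bond N8-C9 forms and the bond C9-S7 breaks, so the methyl group of C9 ends up on N8.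

What should you make of the chlorine? The forecaster reasoned that it should pull electron density out of the ring. It expected N8 to be a somewhat poorer nucleophile for that reason, and that should raise the barrier slightly. And the other end of the transfer? The forecaster judged the sulfide a good leaving group. The forecaster argued that C9 would be the easiest possible centre for attack. The forecaster concluded that the attacking and leaving groups should be comparably good, and that the geometry at the transition state should be close to symmetric. The forecaster guessed a figure for the barrier above the complex of the two partners. It guessed a stretched C9-S7 and a partly formed N8-C9 at the transition state. It concluded that the transition state would be central.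

Now let the calculation speak, and take the geometry of the saddle point ahead of any energy. The path has a single stage. At its top stands an angle N8-C9-S7 of 179° at the transition state.

Take the bond that goes, on the sulfur side. The path opens with C9-S7 measuring 1.81 Å at the reactant end of the path. The saddle point then has C9-S7 measuring 2.32 Å at the transition state. The forecast of 2.30 Å for C9-S7 came out 0.02 Å too short, which counts as a hit.

Now the bond that comes, on the nitrogen side. The other end of the path shows N8-C9 measuring 1.48 Å at the product end of the path. Back at the saddle point stands N8-C9 measuring 2.07 Å at the transition state. The forecast of 2.10 Å for N8-C9 came out 0.03 Å too long, which counts as a hit.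

How far have the bonds come at that point? For that you want bond orders. By bond order is meant the Wiberg bond order in the IAO basis, by charge the IAO charge, at B3LYP-D3(BJ)/ma-def2-SVP (with p functions on hydrogen). The saddle point carries an N8-C9 bond order of 0.38 at the transition state and a C9-S7 bond order of 0.50. N8-C9 stands at 39% of its change in bond order, and C9-S7 stands at 50% of its change in bond order. The two forming and breaking bonds have made 44% of their change in bond order on average. The blind forecast that the transition state would be central holds: this is a central transition state.

What about the frontier orbitals of the two partners? The gap from the HOMO of partner A to the LUMO of partner B at B3LYP-D3(BJ)/ma-def2-SVP (with p functions on hydrogen), 7.4 eV, is smaller than the gap from the HOMO of partner B to the LUMO of partner A at B3LYP-D3(BJ)/ma-def2-SVP (with p functions on hydrogen), 7.8 eV.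

Now you are ready for the energies. What follows is electronic energy at ωB97M-V/def2-TZVP on geometries from B3LYP-D3(BJ)/ma-def2-SVP (with p functions on hydrogen) in a conductor-like polarizable continuum model of acetonitrile wherever nothing else is named, with each barrier counted from the complex of the two partners; the geometries were optimised in that medium too. The overall balance of the step is a reaction energy in electronic energy between the minima at the two ends of the path at ωB97M-V/def2-TZVP//B3LYP-D3(BJ)/ma-def2-SVP (with p functions on hydrogen) in a conductor-like polarizable continuum model of acetonitrile that comes to -6.8 kcal/mol. And how high is the pass? The step demands a barrier in electronic energy above the complex of the two partners at ωB97M-V/def2-TZVP//B3LYP-D3(BJ)/ma-def2-SVP (with p functions on hydrogen) in a conductor-like polarizable continuum model of acetonitrile that comes to 26.5 kcal/mol. The blind forecast of 22.0 kcal/mol for the barrier in electronic energy above the complex of the two partners at ωB97M-V/def2-TZVP//B3LYP-D3(BJ)/ma-def2-SVP (with p functions on hydrogen) in a conductor-like polarizable continuum model of acetonitrile came out 4.5 kcal/mol too low.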